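In `C[C:4](C)=[C:7]=O` the carbon C4 carries two methyl groups and is double-bonded to C7, which in turn carries the ketene oxygen. In `CC(C)C=[C:3]=[O:6]` the carbon C3 is double-bonded to O6 on one side and, on the other, to a carbon that bears one isopropyl group and one hydrogen. C7 and C3 are the central carbons of their ketenes, and each has an oxygen as a direct neighbour. The step as drawn joins the two molecules: `C[C:4](C)=[C:7]=O.CC(C)C=[C:3]=[O:6]>>CC(C)/C=[C:3]1/[C:4](C)(C)[C:7](=O)[O:6]1`. The step drawn here, read from left to right, is a [2+2] cycloaddition of two ketenes to a 4-alkylidene beta-lactone (the diketene type).

The product `CC(C)/C=[C:3]1\[O:6][C:7](=O)[C:4]1(C)C` is drawn with a four-membered ring that holds one oxygen. Outside that ring it keeps a carbonyl oxygen and a double bond to the carbon with the isopropyl group. Two bonds form, C4-C3 and C7-O6. C4-C7 drops to a single bond, and C3-O6 drops to a single bond. C4 keeps both methyl groups and becomes a ring carbon.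

From these structures one would expect the two new bonds to form out of step. The forecaster reasoned that the two methyl groups would push electron density onto C4 and make it the nucleophilic end of its ketene. C3 should be the electrophilic carbon of its cumulene. The forecaster reasoned that C4 would reach for C3 first. That attack was expected to leave C7 electron-poor and to place charge on O6. The forecaster concluded that C7-O6 would then close almost without further effort, because O6 would already be nucleophilic and C7 already electron-poor. The forecaster pictured a path in two stages with a single saddle point. A first stage should develop the carbon-carbon bond and separate charge, and a second should snap the ring shut. The transition state was expected to sit at an intermediate degree of carbon-carbon bond formation with the carbon-oxygen distance still long, which would place it centrally along the overall coordinate. For the barrier, the forecaster reasoned that the two methyl groups would make C4 a better nucleophile than an unsubstituted ketene carbon. The isopropyl group was expected to stand far enough from C3 to cause only modest trouble.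

The computed path can now be followed from the reactant end. Unless something else is named, an energy here is an electronic energy at B3LYP-D3(BJ)/def2-SVP in the gas phase, and a barrier is counted from the complex of the two partners. Bond orders are Wiberg bond orders in the IAO basis.

Where does the highest point of the path lie? The transition state lies at 44% of the stretch of the path in which the bonds change. The blind forecast that the transition state would be central holds: judged by how far the bond changes have come, the transition state is central.

The pair of forming bonds is what there is to look at on the saddle point. At 44% of the stretch of the path in which the bonds change the electronic energy at B3LYP-D3(BJ)/def2-SVP in the gas phase is 20.0 kcal/mol above the complex of the two partners, with C4-C3 at 1.67 Å (bond order 0.69), C7-O6 at 2.45 Å (0.13).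

How high is that saddle point? The climb comes out as a 20.0 kcal/mol barrier in electronic energy above the complex of the two partners at B3LYP-D3(BJ)/def2-SVP in the gas phase. Next to it stands a 19.5 kcal/mol barrier in electronic energy above the complex of the two partners at ωB97M-V/def2-TZVP//B3LYP-D3(BJ)/def2-SVP in the gas phase. On the height: the blind forecast of 24.0 kcal/mol for the barrier in electronic energy above the complex of the two partners at B3LYP-D3(BJ)/def2-SVP in the gas phase came out 4.0 kcal/mol too high.

Do C4-C3 and C7-O6 change together or one after the other? C4-C3 is further along than C7-O6 at the transition state. C4-C3 is half changed at 32% of the stretch of the path in which the bonds change, and C7-O6 is half changed at 71% of that stretch. The blind forecast that C4-C3 would change before C7-O6 along the path holds: along the path C7-O6 lags behind C4-C3. As for the form of the path, the forecast that the path would run in two stages does not hold: the path runs in one stage.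

Beyond the saddle point, the same two distances are the ones to read once more. At 98% of the stretch of the path in which the bonds change the electronic energy at B3LYP-D3(BJ)/def2-SVP in the gas phase is 11.2 kcal/mol below the complex of the two partners, with C4-C3 at 1.51 Å (bond order 0.95), C7-O6 at 1.44 Å (0.91). The point at 98% of that stretch is not the path's end: its energy stands 17.6 kcal/mol above the minimum at the product end of the path. The step comes with a reaction energy of -28.8 kcal/mol in electronic energy between the minima at the two ends of the path at B3LYP-D3(BJ)/def2-SVP in the gas phase.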